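`C=[C:3]([CH:2]=O)/[C:4](C)=[C:7](/C)N`

Notes to self on a formyl shift. C7-C2 forms and C3-C2 breaks: the aldehyde carbon C2 leaves C3 and ends up on C7, the carbon that carries the amino group and a methyl. The reactant is `C=[C:3]([CH:2]=O)/[C:4](C)=[C:7](/C)N` and the product is `C=[C:3]=[C:4](C)[C@@:7](C)(N)[CH:2]=O`. In the reactant C3 holds a terminal methylene group, the formyl group and C4. C4-C7 is drawn double in the reactant and drops to a single bond. C4-C3 is drawn single in the reactant and rises to a double bond, so C3 now has a double bond on each side and the product is an allene. C7 becomes a carbon with four different groups: methyl, amino, formyl and C4.

At the saddle point the reacting atoms C2, C3, C4 and C7 form a ring of four atoms. C2 has to be held between the carbon it leaves and the carbon it joins, with C4 bridging the two.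

The saddle point and the minima on both sides were optimised once, and every other level is a single point on those geometries. Convention for everything below: the level is B3LYP-D3(BJ)/def2-SVP in the gas phase and the energies are given in electronic energy, unless something else is named; a barrier is counted from the minimum at the reactant end of the path.

How high is the barrier at the geometry's own level, and what does each of the other levels say for the same saddle point? How far apart are the two minima in energy?

Barriers, in one go: the barrier in electronic energy above the minimum at the reactant end of the path in the gas phase, always with the saddle point and the minima on both sides as optimised at B3LYP-D3(BJ)/def2-SVP, comes to 72.6 kcal/mol at B3LYP-D3(BJ)/def2-SVP, 73.1 kcal/mol at B3LYP/def2-SVP, 72.8 kcal/mol at M06-2X/def2-TZVP and 73.2 kcal/mol at ωB97M-V/def2-TZVP.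

Reaction energies next. At the geometry's own level the calculation gives a 21.0 kcal/mol reaction energy in electronic energy between the minima at the two ends of the path at B3LYP-D3(BJ)/def2-SVP in the gas phase. With the dispersion term left off there is a 21.1 kcal/mol reaction energy in electronic energy between the minima at the two ends of the path at B3LYP/def2-SVP//B3LYP-D3(BJ)/def2-SVP in the gas phase. The next single point yields a 17.1 kcal/mol reaction energy in electronic energy between the minima at the two ends of the path at M06-2X/def2-TZVP//B3LYP-D3(BJ)/def2-SVP in the gas phase. The remaining one comes to a 16.7 kcal/mol reaction energy in electronic energy between the minima at the two ends of the path at ωB97M-V/def2-TZVP//B3LYP-D3(BJ)/def2-SVP in the gas phase.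

Now the shifts of the barrier against the geometry's own level, same order of levels. Going from B3LYP-D3(BJ)/def2-SVP to B3LYP/def2-SVP//B3LYP-D3(BJ)/def2-SVP, in electronic energy in the gas phase, moves the barrier, counted from the minimum at the reactant end of the path, by 0.5 kcal/mol, which counts as about the same. Going from B3LYP-D3(BJ)/def2-SVP to M06-2X/def2-TZVP//B3LYP-D3(BJ)/def2-SVP, in electronic energy in the gas phase, moves the barrier, counted from the minimum at the reactant end of the path, by 0.2 kcal/mol, which counts as about the same. Going from B3LYP-D3(BJ)/def2-SVP to ωB97M-V/def2-TZVP//B3LYP-D3(BJ)/def2-SVP, in electronic energy in the gas phase, moves the barrier, counted from the minimum at the reactant end of the path, by 0.7 kcal/mol, which counts as about the same.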